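Let's begin with what sits on the reacting atoms. You have two molecules on the board, `CC[N+:1](=[CH2:7])[O-:3]` and `Cl[C:8]#[CH:5]`. In the nitrone, N1 bears the ethyl group and a formal positive charge. One reacting end is C7, a methylene end with two hydrogens on it, double-bonded to N1. The other reacting end is O3, single-bonded to N1 and bearing a formal negative charge. In the alkyne, the two reacting carbons are told apart by what they hold: C8 has the chlorine and C5 has one hydrogen.

What can those two ends do with those two carbons? There are two ways to join them. On the substituted carbon at carbon path, `CC[N+:1](=[CH2:7])[O-:3].Cl[C:8]#[CH:5]>>CC[N:1]1[CH2:7][C:8](Cl)=[CH:5][O:3]1`, C7-C8 forms and O3-C5 forms, and the product is `CCN1CC(Cl)=CO1`. On the substituted carbon at oxygen path, `CC[N+:1](=[CH2:7])[O-:3].Cl[C:8]#[CH:5]>>CC[N:1]1[CH2:7][CH:5]=[C:8](Cl)[O:3]1`, C7-C5 forms and O3-C8 forms, and the product is `CC[N:1]1[CH2:7][CH:5]=[C:8](Cl)[O:3]1`. Read the two names off the drawings: they tell you which end of the nitrone meets C8, the carbon with the chlorine. Each product has a ring of five atoms built from N1, C7, C5, C8 and O3, and in both C7-N1 drops to a single bond and C5-C8 drops from a triple to a double bond.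

What would you expect from the structures alone? The forecaster mistook C7 for the nucleophilic end, which in a nitrone is the oxygen. The forecaster thought that chlorine would lower the orbital coefficient at C8 and leave C5 as the site most receptive to C7. It argued that C8 should be the carbon better able to accept O3 in the forming carbon-oxygen bond. It reasoned that chlorine and the ring oxygen on one carbon would give a stabilising lone-pair interaction in the product. The forecaster expected that the substituted carbon at oxygen path would have the lower barrier. It guessed a figure for the gap between the two barriers as well.

Here the level is ωB97M-V/def2-TZVP//B3LYP-D3(BJ)/def2-SVP in the gas phase, energies are told in electronic energy and a barrier is measured from the separated molecules, save where something else is named. Take the ordering of the two barriers: the blind forecast that the substituted carbon at oxygen path would have the lower barrier holds: the barrier in electronic energy above the separated molecules at ωB97M-V/def2-TZVP//B3LYP-D3(BJ)/def2-SVP in the gas phase on the substituted carbon at carbon path, 13.6 kcal/mol, is higher than that on the substituted carbon at oxygen path, 12.4 kcal/mol. As for the size of the gap, the blind forecast of 2.3 kcal/mol for the gap by which the substituted carbon at oxygen path would lie below the other, both barriers taken in electronic energy above the separated molecules at ωB97M-V/def2-TZVP//B3LYP-D3(BJ)/def2-SVP in the gas phase, came out 1.1 kcal/mol too large, which counts as a hit.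

Now walk each path out to its transition state. The reacting atoms there form a ring of five atoms on both paths. What do the new bonds look like? Where C8 meets C7, the optimised structure has lengths of 2.18 Å for C7-C8 and 2.17 Å for O3-C5 at the transition state of the substituted carbon at carbon path. Where C5 meets C7, the geometry has lengths of 2.24 Å for C7-C5 and 2.13 Å for O3-C8 at the transition state of the substituted carbon at oxygen path.

Which of the two paths does the calculation come down on? The substituted carbon at oxygen path is favoured over the substituted carbon at carbon path, of the paths computed, and the barrier in electronic energy above the separated molecules at ωB97M-V/def2-TZVP//B3LYP-D3(BJ)/def2-SVP in the gas phase of the substituted carbon at oxygen path lies 1.2 kcal/mol below that of the substituted carbon at carbon path.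

What sets the two transition states apart? For the question of how far the bonds have come, keep in mind that the bond orders are of Wiberg's kind, in the IAO basis, at B3LYP-D3(BJ)/def2-SVP. The transition state is early in both paths. Side by side, the two paths are about the same in the mean share of their change in bond order that the two forming bonds have made and the synchronicity, all at the transition state.

And the products you drew at the start? The reaction energy in electronic energy between the separate, relaxed molecules of the two sides at ωB97M-V/def2-TZVP//B3LYP-D3(BJ)/def2-SVP in the gas phase on the substituted carbon at oxygen path, -56.3 kcal/mol, is lower than that on the substituted carbon at carbon path, -54.8 kcal/mol. A final pair of barriers completes the comparison: the barrier in electronic energy above the separated molecules at B3LYP-D3(BJ)/def2-SVP in the gas phase on the substituted carbon at carbon path, 8.5 kcal/mol, and that on the substituted carbon at oxygen path, 8.0 kcal/mol, are about the same.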